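Let us start with what is drawn on the board, `CO[C:2]([CH2:9][O:4][CH:1]=[CH2:7])=[CH2:5]`. O4 links a vinyl group, C1 and C7, to the methylene C9. C9 hangs on C2, and C2 carries a methoxy group and the terminal methylene C5. Six atoms can close a ring here, and the transition state has the chair shape. C7-C5 forms and O4-C9 breaks. C1-O4 rises to a double bond and C9-C2 rises to a double bond. C7-C1 drops to a single bond and C2-C5 drops to a single bond. That leaves `[CH2:9]=[C:2]([CH2:5][CH2:7][CH:1]=[O:4])OC`, an aldehyde whose methoxy group still sits on C2.

What would we guess without a computer? The forecaster reasoned that the breaking bond to oxygen should leave some cationic character on the allyl part. It reasoned, mistakenly, that the lone pair of the methoxy oxygen could stabilise that character, though a donor on C2, the middle carbon of the allyl part, cannot delocalise a charge that lies on the end carbons; on that premise the barrier was expected to lie under that of the parent ether without the substituent. For the reaction energy the forecaster argued that trading a carbon-carbon pi bond for a carbonyl should pay well, and that the methoxy group would change nothing much.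

Now we need a convention: the level is M06-2X/def2-TZVP//B3LYP-D3(BJ)/def2-SVP in the gas phase and the energies are given in electronic energy, unless something else is named; a barrier is counted from the reactant at its lowest located minimum. At this level we get a barrier of 38.5 kcal/mol. On the height, the forecast of 26.0 kcal/mol for the barrier came out 12.5 kcal/mol too low. On the energy of the whole step, the blind forecast of -18.0 kcal/mol for the reaction energy between the separate, relaxed molecules of the two sides at M06-2X/def2-TZVP came out 1.5 kcal/mol too low, which counts as a hit.

Next we walk through the kinds of energy. Zero-point energy is the vibrational energy that a molecule keeps even at absolute zero. Here going from electronic energy to electronic energy with zero-point energy lowers the barrier by 1.5 kcal/mol. Enthalpy adds the thermal energy of translation, rotation and vibration. At this level going from electronic energy to enthalpy lowers the barrier by 1.9 kcal/mol. Free energy brings in the entropy term as well. The calculation gives a barrier of 38.0 kcal/mol in free energy (harmonic, 1 atm) above the reactant at its lowest located minimum at M06-2X/def2-TZVP//B3LYP-D3(BJ)/def2-SVP in the gas phase.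

Which other starting point do we have on the board? The calculation gives a barrier of 32.4 kcal/mol in electronic energy above the minimum at the reactant end of the path at M06-2X/def2-TZVP//B3LYP-D3(BJ)/def2-SVP in the gas phase.

Finally the level of theory, on one geometry: the same saddle point gives a barrier in electronic energy above the reactant at its lowest located minimum of 31.8 kcal/mol at B3LYP-D3(BJ)/def2-SVP, 30.3 kcal/mol at B3LYP-D3(BJ)/def2-TZVP, 39.1 kcal/mol at ωB97X-D/def2-SVP and 38.5 kcal/mol at M06-2X/def2-TZVP.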